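Which bonds change in this step, and what does its barrier come to in each of two calculations on one set of geometries?

Start with the drawing, `N/[CH:1]=[C:7](/N)N[C:4](O)=[O:3]>>N[C@H:1]1[O:3][C@@:4]2(O)N[C@:7]21N`: C1 bears an amino group and one hydrogen, C7 bears an amino group and a nitrogen, and that same nitrogen links C7 to C4, which bears a hydroxyl group. The bonds that change in this step: a carbon-carbon bond forms, a carbon-oxygen bond forms, a carbon-carbon double bond becomes a single bond and a carbon-oxygen double bond becomes a single bond; the members of its class, steps that start from one molecule, drawn from a public data set and recomputed here, share this pattern. The class takes in which changing bonds share an atom and leaves out all else in a structure; in size the members go up to 9 non-hydrogen atoms.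

The reactant is one open-chain molecule with two double bonds, C7-C1 at one end and the carbonyl C4-O3 at the other, and the linking nitrogen between them carries one hydrogen. C4-C7 forms and C1-O3 forms; C7-C1 drops to a single bond and C4-O3 drops to a single bond. The product is a fused bicyclic molecule with two new rings: a three-membered ring of C4, C7 and the linking nitrogen, and a four-membered ring of C1, O3, C4 and C7, the two sharing the C4-C7 bond. C1 now bears its amino group, one hydrogen, C7 and O3. C7 now bears its amino group, the linking nitrogen, C1 and C4. C4 now bears its hydroxyl group, the linking nitrogen, O3 and C7.

Both barriers are electronic energies in the gas phase, counted from the minimum at the reactant end of the path, on geometries from B3LYP-D3(BJ)/def2-SVP. 76.6 kcal/mol at B3LYP/def2-SVP, 76.1 kcal/mol at B3LYP-D3(BJ)/def2-SVP: this step's barrier moves by -0.5 kcal/mol between the two. For that change the class's median is -0.4 kcal/mol over 118 steps computed alike; eight of ten lie between -0.9 kcal/mol and +0.4 kcal/mol; this step lies inside that span. A small median move, -0.4 kcal/mol: the allowance is what to mind; what carries over to a next step computed alike is the barrier at B3LYP/def2-SVP plus the class's median, with an allowance of 0.8 kcal/mol, as an estimate of the barrier at B3LYP-D3(BJ)/def2-SVP: eight of ten or more of the counted steps lay inside. If nothing is added, this step's barrier at B3LYP/def2-SVP is 0.5 kcal/mol off the one at B3LYP-D3(BJ)/def2-SVP; adding the median gives 76.2 kcal/mol and leaves 0.1 kcal/mol: within the allowance. This step is one of the 118 steps counted.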